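`C[N:3]([CH:7]=[O:1])[SiH:9](C)C>>C/[N:3]=[CH:7]/[O:1][SiH:9](C)C`

`C[N:3]([C:7](c1ccc(Br)cc1)=[O:1])[SiH:9](C)C>>C/[N:3]=[C:7](\c1ccc(Br)cc1)[O:1][SiH:9](C)C`

The pair shown is made of two reactions of a single class: from left to right as drawn, a 1,3-shift of a silyl group from nitrogen to oxygen each time.

Both the hydrogen member and the 4-bromophenyl member contain the same reacting chain of three atoms, N3, C7 and O1, and the same silyl group, in which Si9 bears two methyl groups and one hydrogen atom. On the left-hand side of each reaction stands a molecule in which N3 is bonded to three atoms: the carbon of its methyl group, Si9 and C7. On the right-hand side stands an isomer in which Si9 is attached to O1, and N3 is bonded to two atoms, its methyl carbon and C7. The right-hand side has the new bond Si9-O1, and Si9-N3 is lost. N3-C7 rises to a double bond, and C7-O1 drops to a single bond. The one group changed from one member to the other is the group on C7: a hydrogen atom in the hydrogen member, a 4-bromophenyl group in the 4-bromophenyl member. On each side this group sits directly on C7, an atom whose bonds change. The phenyl ring is attached through one ring carbon, and the bromine atom lies further off, on the ring carbon para to that attachment.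

Only the medium changes; the reaction energies stay electronic and at B3LYP-D3(BJ)/def2-SVP; two reaction energies within 1.0 kcal/mol of each other are too close to call; otherwise the more negative one is named as the lower; right-hand side less left-hand side, taken between the reactant and the product, each at its lowest located minimum: that is either member's reaction energy; structures are not part of the comparison: reactants and products are the gas-phase ones in both media.

For the reaction energy in the gas phase the calculation returns 4.7 kcal/mol for the hydrogen member and 3.3 kcal/mol for the 4-bromophenyl member: the 4-bromophenyl member is lower in reaction energy by 1.4 kcal/mol.

The hydrogen member's reaction energy in a conductor-like polarizable continuum model of toluene amounts to 5.8 kcal/mol, the 4-bromophenyl member's to 4.6 kcal/mol; the two differ by 1.2 kcal/mol, with the 4-bromophenyl member the lower.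

The difference, the 4-bromophenyl member's reaction energy less the hydrogen member's, is itself a reaction energy: that of a formal exchange, the 4-bromophenyl member's reaction run forwards and the hydrogen member's run backwards.

The hydrogen member's reaction energy shifts by +1.1 kcal/mol between the gas phase and the conductor-like model of toluene; the 4-bromophenyl member's shifts by +1.3 kcal/mol: the difference goes from -1.4 kcal/mol to -1.2 kcal/mol, a change of 0.2 kcal/mol.

For 216 pairs from 160 reactions of the class, this change of medium shifts a reaction energy by 1.1 kcal/mol and the difference within a pair by 0.2 kcal/mol, median sizes; in eight pairs out of ten the difference changes by at most 0.3 kcal/mol; 95 pairs can be ranked in the gas phase, and in the conductor-like model of toluene the ranking is unchanged in 88, reversed in none and lost, as too close, in 7; that count includes this pair.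

On a further pair from this class, the difference in the gas phase serves as the estimate in the conductor-like model of toluene, to within 0.3 kcal/mol eight times out of ten; of the 95 ranked pairs the ranking survives in 88; the 0.2 kcal/mol of a difference compares with 1.1 kcal/mol for a reaction energy on its own: at least double; the counts compare one setting with the other and give no verdict on the continuum model.

Carried over unchanged, this pair's difference would be off by 0.2 kcal/mol, within the 0.3 kcal/mol allowed; the ranking is the same both times: the 4-bromophenyl member lies lower in the gas phase and in the conductor-like model of toluene.

How often such an estimate holds was counted on some computed cases of the class; for further cases it may hold less often.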